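What sits at the reacting atoms? The reactant `[OH:9][CH2:1][C@H:8]1C[C@H]1O` is a cyclopropane ring with substituents on two neighbouring ring carbons: a hydroxyl group on one and a hydroxymethyl group on the other. The ring carbon that holds the hydroxymethyl group is C8. That group's methylene carbon is C1, its oxygen is O9, and the hydrogen on O9 is H9. Besides C1 and its two ring neighbours, C8 bears one hydrogen; C1 bears two hydrogens, and O9 is bonded to C1 and H9. No atom carries a formal charge on either side of the reaction as drawn: `O[C@@H]1C[C@@H:8]1[CH2:1][OH:9]>>OC1C[CH2:8]1.[O:9]=[CH2:1]`. A class means here the same pattern of bonds that form, break or change their order, between the same elements; its members are steps of two public data sets, computed anew.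

Which bonds change? One bond forms and two break. C8-H9 forms, O9-H9 breaks and C1-C8 breaks. O9-C1 rises to a double bond. H9 therefore passes from the oxygen to the ring carbon, and the exocyclic carbon-carbon bond is lost.

Which atoms make up the ring at the saddle point? C8, H9, O9 and C1 form a ring of four atoms in the transition state.

What stays untouched as drawn? The three-membered carbon ring keeps all its bonds, and the hydroxyl group on its neighbouring carbon stands on both sides of the reaction. Both substituted ring carbons of the reactant carry a stereo mark as drawn, while the product ring is drawn with none.

What is new in the products? One molecule has become two: in `OC1C[CH2:8]1`, cyclopropanol, C8 bears the former H9 in place of the hydroxymethyl group, and `C=O`, formaldehyde, holds the new carbon-oxygen double bond.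

Geometries from B3LYP-D3(BJ)/def2-SVP; on them electronic energies in the gas phase, barriers from the minimum at the reactant end of the path. This step's barrier reads 92.4 kcal/mol at M06-2X/def2-TZVP and 92.4 kcal/mol at ωB97M-V/def2-TZVP, a move by 0.0 kcal/mol. Of its class 194 steps are computed alike: for them that move has a median of -0.3 kcal/mol, and eight of ten lie between -1.2 kcal/mol and 0.0 kcal/mol: this step lies at the upper edge of that span. The class's median move, -0.3 kcal/mol, is small: what counts on a next step of this class computed alike is the allowance: the barrier at M06-2X/def2-TZVP with the median added came within 0.9 kcal/mol of the barrier at ωB97M-V/def2-TZVP in eight of ten or more of these steps. For this step too the sum came within the allowance: 92.1 kcal/mol, 0.3 kcal/mol from its barrier at ωB97M-V/def2-TZVP; with nothing added the two barriers lie 0.0 kcal/mol apart; this step is one of the 194 steps counted.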